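`Fc1cc(F)cc(C[S@@H+:9][SiH2-:7])c1`

What barrier does this hydrogen shift have, and what do I allow for on a next step of its kind?

Let us take it from the drawing, at the two reacting atoms: sulfur S9 carries a formal positive charge, silicon Si7 a formal negative charge, and the two are bonded to each other. The reaction as drawn is `Fc1cc(F)cc(C[S@@H+:9][SiH2-:7])c1>>Fc1cc(F)cc(C[S:9][SiH3:7])c1`.

The step drawn here, read from left to right, is a shift of a hydrogen from sulfur to silicon in the Lewis adduct of a silylene with a single thiol molecule, the second half of the insertion into the S-H bond, computed in the gas phase.

Look at the neighbours in the reactant `Fc1cc(F)cc(C[SH+:9][SiH2-:7])c1`. S9 bears H9, Si7 and a methylene group. That methylene group links S9 to a six-membered benzene ring with a fluorine atom at each of the two positions meta to it. Si7 bears two hydrogen atoms besides its bond to S9. The two formal charges cancel, and the molecule is neutral overall.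

In the step, the S9-H9 bond breaks and the Si7-H9 bond forms. In the product `Fc1cc(F)cc(C[S:9][SiH3:7])c1`, Si7 bears three hydrogen atoms, S9 has Si7 and the methylene carbon as its two neighbours, and neither atom carries a formal charge.

Electronic energies in the gas phase, barriers from the reactant at its lowest located minimum; both levels on geometries from B3LYP-D3(BJ)/def2-SVP.

15.3 kcal/mol at B3LYP/def2-SVP, 15.5 kcal/mol at B3LYP-D3(BJ)/def2-SVP: this step's barrier moves by +0.2 kcal/mol between the two.

For that change the class's median is +0.7 kcal/mol over 141 steps computed alike; eight of ten lie between -0.7 kcal/mol and +2.0 kcal/mol; this step lies inside that span.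

The steps scatter around the class's median move, +0.7 kcal/mol, by more than its size, so mind the allowance first; what carries over to a next step computed alike is the barrier at B3LYP/def2-SVP plus the class's median, with an allowance of 1.4 kcal/mol, as an estimate of the barrier at B3LYP-D3(BJ)/def2-SVP: among the steps counted the allowance covered eight of ten or more.

The bare distance between this step's two barriers is 0.2 kcal/mol; the class's median added gives a sum of 16.0 kcal/mol, 0.5 kcal/mol away: within the allowance; on this step the median added makes the miss larger, not smaller.

This step is one of the 141 steps counted.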